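The 3-nitrophenyl member: `O=[N+]([O-])c1cccc([C:9]2=[C:1](C(F)(F)F)[CH2:6][S:3](=O)(=O)[CH2:8]2)c1>>O=[N+]([O-])c1cccc([C:9]([C:1](C(F)(F)F)=[CH2:6])=[CH2:8])c1.O=[S:3]=O`. The methoxycarbonyl member: `COC(=O)[C:9]1=[C:1](C(F)(F)F)[CH2:6][S:3](=O)(=O)[CH2:8]1>>COC(=O)[C:9]([C:1](C(F)(F)F)=[CH2:6])=[CH2:8].O=[S:3]=O`. One class holds both reactions shown: taken from left to right as drawn, either one is a cheletropic loss of sulfur dioxide from a 3-sulfolene to a diene.

Both left-hand sides hold the same five-membered ring. S3, bearing two oxygens, stands between the methylene carbons C6 and C8; C6 is bonded to C1, C8 is bonded to C9, and C1 and C9 share a carbon-carbon double bond. C1 carries a trifluoromethyl group. Each right-hand side holds two separate molecules: sulfur dioxide, made up of S3 and its two oxygens, and an open-chain diene with one methylene end at C6 and the other at C8. Two bonds are gone on the right, C6-S3 and C8-S3, so the ring is open. C6-C1 and C9-C8, single on the left, are double on the right, and C1-C9, double on the left, is single on the right.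

The one group that is changed stands on C9, on both sides of each reaction. In the 3-nitrophenyl member C9 is bonded to a carbon of a benzene ring, and the nitro group sits meta to that carbon on the ring. In the methoxycarbonyl member C9 is bonded to the carbonyl carbon of the ester group. C9 is thus an atom whose bonds change, next to C8, which loses its bond to S3, and it is an inner carbon of the diene on the right.

The structures of reactants and products were optimised once, at B3LYP-D3(BJ)/def2-SVP, and both levels use them; a difference of 1.0 kcal/mol or less is too close to call; above that, the lower reaction energy is the more negative or less positive one; neither the kind of energy nor the medium changes: each number is an electronic reaction energy in the gas phase; a reaction energy is, for both members, the difference between the separate, relaxed molecules of the two sides, left-hand side subtracted from right-hand side. At M06-2X/def2-TZVP the 3-nitrophenyl member shows a reaction energy of 14.6 kcal/mol, the methoxycarbonyl member one of 14.0 kcal/mol: a difference of 0.6 kcal/mol, too close to call. For the reaction energy at ωB97M-V/def2-TZVP the calculation returns 15.7 kcal/mol for the 3-nitrophenyl member and 14.4 kcal/mol for the methoxycarbonyl member: the methoxycarbonyl member is lower in reaction energy by 1.3 kcal/mol. The methoxycarbonyl member's reaction energy less the 3-nitrophenyl member's equals the energy of an exchange on paper, in which the methoxycarbonyl member's reaction runs forwards and the 3-nitrophenyl member's backwards. The 3-nitrophenyl member's reaction energy shifts by +1.1 kcal/mol between M06-2X/def2-TZVP and ωB97M-V/def2-TZVP; the methoxycarbonyl member's shifts by +0.4 kcal/mol; that takes the difference from -0.6 kcal/mol to -1.3 kcal/mol: a change of 0.7 kcal/mol. Within the class (397 counted pairs from 293 reactions), this change of level shifts a reaction energy by 0.9 kcal/mol and the difference within a pair by 0.2 kcal/mol, median sizes; in eight pairs out of ten the difference changes by at most 0.5 kcal/mol; of 300 pairs with a lower member at M06-2X/def2-TZVP, that member is still the lower at ωB97M-V/def2-TZVP in 285, the other one in none, and the call is too close in 15; the pairs counted for the class include this pair. On a further pair from this class, estimate the difference at ωB97M-V/def2-TZVP by the one at M06-2X/def2-TZVP; eight times out of ten the two lie within 0.5 kcal/mol; of the 300 ranked pairs the ranking survives in 285; one reaction energy alone shifts by 0.9 kcal/mol in the median, at least double the 0.2 kcal/mol of a difference; what is measured is the change of level, not the error of either level. For this pair the rule is off by 0.7 kcal/mol, a miss outside the 0.5 kcal/mol that covers eight pairs in ten; no ranking can be given at M06-2X/def2-TZVP; at ωB97M-V/def2-TZVP the methoxycarbonyl member is the lower.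

How often such an estimate holds was counted on some computed cases of the class; for further cases it may hold less often.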